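In `C/[N:4]=[CH:8]/[O:2][c:6]1ccc(F)cn1>>C[N:4]([CH:8]=[O:2])[c:6]1ccc(F)cn1`, the bond to be made is C6-N4 and the bond to be broken is C6-O2. The discussion of this case begins with what the two drawn structures establish. Both contain a six-membered pyridine ring with one ring nitrogen and one fluorine substituent. C6 is the ring carbon next to that nitrogen, and the fluorine stands on the ring carbon opposite C6. In the reactant, an imidate, O2 links C6 to C8; C8 carries one hydrogen and a double bond to N4, and N4 bears a methyl group. In the product, an amide, N4 carries three groups: the methyl group, the formyl carbon C8 and the ring, attached through C6. O2 is now bonded to C8 alone.

The three-atom chain of O2, C8 and N4 therefore stays connected, and the ring passes from one end of that chain to the other. O2 goes from two neighbours to one, and N4 goes from two neighbours to three. C6 and C8 each have three neighbours on both sides of the equation, although one of those at C6 is a different atom. O2-C8 rises to a double bond, and C8-N4 drops to a single bond. The methyl group, the hydrogen on C8, the fluorine and the ring nitrogen keep their bonds, and neither structure bears a formal charge.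

The drawn structures establish connectivity and nothing about energy. How high is the saddle point between these two minima?

Energies are electronic, at B3LYP-D3(BJ)/def2-SVP; the barrier is counted from the minimum at the reactant end of the path; each number in a solvent rests on single points at the gas-phase geometries and is set against the gas phase; 0.5 kcal/mol or less counts as about the same. The calculation gives a barrier of 40.0 kcal/mol in the gas phase. Acetonitrile lowers the barrier by 1.4 kcal/mol in the conductor-like model and lowers it by 1.7 kcal/mol in SMD. Toluene lowers the barrier by 0.7 kcal/mol in the conductor-like model and lowers it by 1.4 kcal/mol in SMD. Of the two solvents in the conductor-like model, acetonitrile gives the lower barrier, by 0.7 kcal/mol. Charges are IAO charges. The labelled atoms are the ring carbon C6, the oxygen O2, the carbon C8 and the nitrogen N4; at them C6-N4 forms, C6-O2 breaks, O2-C8 rises to a double bond and C8-N4 drops to a single bond. The labelled atoms bear about as much charge, whatever its sign, at the transition state as at the reactant end of the path. In every 100 steps computed alike whose labelled atoms bear about as much charge, signs aside, at the transition state, acetonitrile in the conductor-like model lowers the barrier in 46, raises it in 18 and leaves it about the same in 36: this step belongs to the 46 with the lower barrier; in SMD acetonitrile lowers this step's barrier.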